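I begin with what the forecaster could see. It saw the structures, the bonds that change, the level and the medium. It saw no number of the calculation. Here is the reaction as drawn: `c1[c:7](/C=N/NC(=O)CCc2[nH]c(c3ccccc3n2)=O)[cH:9][c:8](OC)c(O)c1OC.[CH3:1]>>C1(OC)=C([C:8]([C@H:9]([CH3:1])[C:7](/C=N/NC(=O)CCc2[nH]c(c3ccccc3n2)=O)=C1)OC)O`. The change drawn is an addition of a small carbon radical to a ring carbon of a six-membered aromatic ring.

I read the drawing myself. C9 bears a hydrogen and sits between C7 and C8. C7 carries the side chain with the carbon-nitrogen double bond, and C8 carries a methoxy group. In the product, C9 bears the methyl carbon C1 as well as its hydrogen. C9-C1 forms. C8-C9 and C9-C7 each drop to a single bond.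

Now the forecaster's reasoning. It reasoned from attack on a plain benzene ring as its reference. The forecaster reasoned that the new sigma bond would cost the ring its aromatic character. The forecaster argued that C7 would carry spin in the adduct. It thought the carbon-nitrogen double bond would spread that spin further. It judged this the main stabilizing feature, which should lower the barrier. The oxygen lone pairs should add some further stabilization. The methyl radical was expected to get little polar help. The neighbouring groups were expected to hinder its approach only slightly. The remote quinazolinone and amide portion should matter little. The forecaster reasoned that an exothermic radical addition should have an early transition state, and it expected a long C9-C1 bond there.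

Now I turn to the calculation. Geometries and energies rest on OrbMol v2, a neural network potential. Gas-phase electronic energy is meant, measured from the separate molecules.

How high is the climb? The calculation gives a barrier that comes to 6.1 kcal/mol. The blind guess of 7.0 kcal/mol for the barrier turned out 0.9 kcal/mol too high. Next comes a -21.3 kcal/mol reaction energy between the separated, relaxed molecules of both sides. A single initial conformer lies behind the barrier.

Now the geometry, and I take the ring bonds at C9 in turn. The computed structures show C8-C9 measuring 1.38 Å at the path's reactant end and C9-C7 measuring 1.39 Å at the reactant end of the path. Opposite these stand C8-C9 measuring 1.49 Å at the product end of the path, C9-C7 measuring 1.50 Å at the product end and C9-C1 measuring 1.54 Å at the end of the path.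

Now I look between those two pictures. The ring shows a C8-C9 separation of 1.41 Å at the saddle and C9-C7 measuring 1.41 Å in the transition structure. The forming bond has C9-C1 at 2.22 Å in the transition structure. The guess of 2.31 Å for C9-C1 proved 0.09 Å too long. The potential was trained to match ωB97M-V with def2-TZVPD. To match DFT on steps of this kind, the energy of the separated reactants was raised by four tenths of a kcal/mol.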